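One partner is `[N:3]#[C:4]C1OCCO1`: a five-membered ring with two oxygens, and the cyano group stands on the ring carbon between those oxygens. That ring carbon is the neighbour of C4, the nitrile carbon, and N3 at the other end of the cyano group carries nothing else. The other partner is `[CH:6]#[N+:8][CH2-:7]`: C6 bears one hydrogen, N8 in the middle bears the formal plus charge, and C7 is a methylene end with the formal minus charge. The step as drawn is `[CH:6]#[N+:8][CH2-:7].C1COC([C:4]#[N:3])O1>>C1COC([C:4]2=[N:3][CH2:7][N:8]=[CH:6]2)O1`. The step drawn here, read from left to right, is a 1,3-dipolar cycloaddition of a nitrile ylide to a nitrile. C6-C4 forms and C7-N3 forms, and the product has a five-membered ring of C4, N3, C7, N8 and C6, with the oxygen ring still on C4.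

The saddle point and the minima on both sides were optimised at B3LYP-D3(BJ)/def2-SVP, and each further level is a single point on those structures. How high is the barrier to these two new bonds, how much energy does the ring closure give, and how far do those numbers differ from one level to the next? Energies are given in electronic energy at B3LYP-D3(BJ)/def2-SVP in the gas phase, unless something else is named, and a barrier is counted from the separated molecules. For the geometry's own level, the calculation has a 2.4 kcal/mol barrier in electronic energy above the separated molecules at B3LYP-D3(BJ)/def2-SVP in the gas phase. Closing the ring comes with a reaction energy in electronic energy between the separate, relaxed molecules of the two sides at B3LYP-D3(BJ)/def2-SVP in the gas phase that comes to -64.8 kcal/mol.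

Now the single points, one method after another. Two levels share a basis set, and the opening one of the pair has a 6.1 kcal/mol barrier in electronic energy above the separated molecules at B3LYP/6-31G(d)//B3LYP-D3(BJ)/def2-SVP in the gas phase. Its ring closure comes with a reaction energy in electronic energy between the separate, relaxed molecules of the two sides at B3LYP/6-31G(d)//B3LYP-D3(BJ)/def2-SVP in the gas phase that comes to -62.6 kcal/mol. Going from B3LYP-D3(BJ)/def2-SVP to B3LYP/6-31G(d)//B3LYP-D3(BJ)/def2-SVP, in electronic energy in the gas phase, raises the barrier, counted from the separated molecules, by 3.7 kcal/mol. The other method on that basis set has a 2.5 kcal/mol barrier in electronic energy above the separated molecules at M06-2X/6-31G(d)//B3LYP-D3(BJ)/def2-SVP in the gas phase. For the ring closure, this single point shows a reaction energy in electronic energy between the separate, relaxed molecules of the two sides at M06-2X/6-31G(d)//B3LYP-D3(BJ)/def2-SVP in the gas phase that comes to -70.5 kcal/mol. Going from B3LYP-D3(BJ)/def2-SVP to M06-2X/6-31G(d)//B3LYP-D3(BJ)/def2-SVP, in electronic energy in the gas phase, moves the barrier, counted from the separated molecules, by 0.1 kcal/mol, which counts as about the same.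

Then come two levels that share a method and differ in basis set. The opening one has a 5.0 kcal/mol barrier in electronic energy above the separated molecules at ωB97X-D/6-311+G(d,p)//B3LYP-D3(BJ)/def2-SVP in the gas phase. Its ring closure comes with a reaction energy in electronic energy between the separate, relaxed molecules of the two sides at ωB97X-D/6-311+G(d,p)//B3LYP-D3(BJ)/def2-SVP in the gas phase that comes to -68.9 kcal/mol. Going from B3LYP-D3(BJ)/def2-SVP to ωB97X-D/6-311+G(d,p)//B3LYP-D3(BJ)/def2-SVP, in electronic energy in the gas phase, raises the barrier, counted from the separated molecules, by 2.6 kcal/mol. Its partner has a 6.6 kcal/mol barrier in electronic energy above the separated molecules at ωB97X-D/def2-TZVP//B3LYP-D3(BJ)/def2-SVP in the gas phase. The ring closure there comes with a reaction energy in electronic energy between the separate, relaxed molecules of the two sides at ωB97X-D/def2-TZVP//B3LYP-D3(BJ)/def2-SVP in the gas phase that comes to -67.1 kcal/mol. Going from B3LYP-D3(BJ)/def2-SVP to ωB97X-D/def2-TZVP//B3LYP-D3(BJ)/def2-SVP, in electronic energy in the gas phase, raises the barrier, counted from the separated molecules, by 4.2 kcal/mol.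

The remaining level puts a different method on that same basis set, and it has a 5.1 kcal/mol barrier in electronic energy above the separated molecules at ωB97M-V/def2-TZVP//B3LYP-D3(BJ)/def2-SVP in the gas phase. Its ring closure comes with a reaction energy in electronic energy between the separate, relaxed molecules of the two sides at ωB97M-V/def2-TZVP//B3LYP-D3(BJ)/def2-SVP in the gas phase that comes to -67.7 kcal/mol. Going from B3LYP-D3(BJ)/def2-SVP to ωB97M-V/def2-TZVP//B3LYP-D3(BJ)/def2-SVP, in electronic energy in the gas phase, raises the barrier, counted from the separated molecules, by 2.7 kcal/mol.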